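Which bonds, named by their atom labels, have to be broken and which made in `CC[C@:2]1(c2ccco2)[CH2:9][C:4](=O)[O:6]1>>CC[C:2](c1ccco1)=[O:6].O=[C:4]=[CH2:9]`?

As drawn, from left to right, this step is a [2+2] cycloreversion of a beta-lactone to a ketene and a carbonyl compound.

Two bonds break: C9-C2 and O6-C4. No pair of atoms on the product side is newly joined. The bonds made are second bonds between atoms that are already neighbours: C9-C4 rises to a double bond, and C2-O6 rises to a double bond.

What is the one molecule on the left? The reactant, `CC[C@]1(c2ccco2)CC(=O)O1`, is a lactone with a ring of four atoms, three carbons and one oxygen.

What sits at the reacting atoms? C2 is a stereocentre as drawn, and it carries an ethyl group and a furan ring, attached through a ring carbon bonded to the furan oxygen. C9 is a methylene carbon with two hydrogens. C4 is the carbonyl carbon of the lactone, and its carbonyl oxygen carries no label.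

Where do the labelled atoms end up? C2 and O6 pass to `CCC(=O)c1ccco1`, a ketone in which they make up the carbonyl group, between the ethyl group and the furan ring; this ketone has no stereocentre. C9 and C4 pass to `[CH2:9]=[C:4]=O`, the ketene, where C9 is the methylene end and C4 carries two double bonds, one to C9 and one to the former lactone carbonyl oxygen.

Everything here is at B3LYP-D3(BJ)/def2-SVP in the gas phase, the geometries and harmonic frequencies too; the class is one in which one molecule becomes two; each reaction energy is the difference between the separate, relaxed molecules of the two sides: what the product side has, less what the reactant side has. The correction of this step is -4.9 kcal/mol: its reaction energy is 24.0 kcal/mol in electronic energy and 19.1 kcal/mol with zero-point energy. The correction is a change in zero-point energy, the energy that every vibration keeps even at absolute zero: where one molecule splits, some of its vibrations turn into translation and rotation of the two parts, which takes from the product side's zero-point energy. Taking every class together, over 8,144 computed steps in which one molecule becomes two, none larger than 24 non-hydrogen atoms, the correction has a median of -3.8 kcal/mol, and four in five lie between -5.0 kcal/mol and -2.4 kcal/mol; without a class to go by, the estimate is the electronic reaction energy less 3.8 kcal/mol, give or take 1.4 kcal/mol. Set apart as this class, 167 counted steps show a median correction of -5.1 kcal/mol, with -5.8 kcal/mol to -4.6 kcal/mol for four in five; the step told here stands inside that range. With the class known, take 5.1 kcal/mol off a further step's electronic reaction energy to get the one with zero-point energy, with a margin of 0.7 kcal/mol (how far that range reaches from its median); what the margin covers is the correction's spread, not the error of a reaction energy. For this step the coarser estimate is 20.2 kcal/mol, the computed value 19.1 kcal/mol: 1.1 kcal/mol away, inside the coarser rule's margin of 1.4 kcal/mol. The class's rule, worked likewise: 24.0 kcal/mol less 5.1 kcal/mol gives 18.9 kcal/mol, 0.2 kcal/mol from the computed 19.1 kcal/mol, inside the class's margin of 0.7 kcal/mol; on this step the class's rule is the closer of the two.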